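In `N#C[C:8]([CH:9]=[CH2:4])=[CH2:1].C1CC1[CH:6]=[S:7]>>N#C[C:8]1=[CH:9][CH2:4][C@H:6](C2CC2)[S:7][CH2:1]1` the bonds to make are C4-C6 and C1-S7. No bond breaks outright: C6-S7 drops to a single bond, C4-C9 drops to a single bond and C8-C1 drops to a single bond, while C9-C8 rises to a double bond. The cyano group stays on C8 and the cyclopropyl group stays on C6, and the product is a ring of six atoms that holds S7 between C1 and C6. The step drawn here, read from left to right, is a hetero-Diels-Alder reaction of a diene with a thiocarbonyl compound.

The saddle point and the minima on both sides were optimised at B3LYP-D3(BJ)/def2-SVP in gas phase, and every other level here is a single point on those geometries. At that saddle point the reacting atoms form a ring of six atoms, and the transition state is exo. Any barrier I read in a paper is a barrier at some level. How high is this one, and how far does the number differ from one level to the next? And what becomes of the reaction energy?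

Unless something else is named, an energy here is an electronic energy at B3LYP-D3(BJ)/def2-SVP in the gas phase and a barrier is counted from the separated molecules. The first single point keeps the method of the optimisation and swaps the basis set, and going from B3LYP-D3(BJ)/def2-SVP to B3LYP-D3(BJ)/def2-TZVP//B3LYP-D3(BJ)/def2-SVP, in electronic energy in the gas phase, raises the barrier, counted from the separated molecules, by 2.7 kcal/mol. Now a different method goes onto the same geometries: going from B3LYP-D3(BJ)/def2-SVP to M06-2X/6-311+G(d,p)//B3LYP-D3(BJ)/def2-SVP, in electronic energy in the gas phase, raises the barrier, counted from the separated molecules, by 4.1 kcal/mol. Staying with that method on its other basis set, going from B3LYP-D3(BJ)/def2-SVP to M06-2X/6-31G(d)//B3LYP-D3(BJ)/def2-SVP, in electronic energy in the gas phase, raises the barrier, counted from the separated molecules, by 3.4 kcal/mol. A third method comes next, on the basis set of the optimisation, and going from B3LYP-D3(BJ)/def2-SVP to ωB97X-D/def2-SVP//B3LYP-D3(BJ)/def2-SVP, in electronic energy in the gas phase, raises the barrier, counted from the separated molecules, by 4.9 kcal/mol. With that third method on the basis set of the first single point, going from B3LYP-D3(BJ)/def2-SVP to ωB97X-D/def2-TZVP//B3LYP-D3(BJ)/def2-SVP, in electronic energy in the gas phase, raises the barrier, counted from the separated molecules, by 7.2 kcal/mol.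

That covers the differences, so what does the barrier itself come to at each level? On the geometries optimised at B3LYP-D3(BJ)/def2-SVP, the saddle point's and those of the minima on both sides, the barrier in electronic energy above the separated molecules in the gas phase comes to 5.1 kcal/mol at B3LYP-D3(BJ)/def2-SVP, 7.8 kcal/mol at B3LYP-D3(BJ)/def2-TZVP, 9.2 kcal/mol at M06-2X/6-311+G(d,p), 8.5 kcal/mol at M06-2X/6-31G(d), 10.0 kcal/mol at ωB97X-D/def2-SVP and 12.3 kcal/mol at ωB97X-D/def2-TZVP.

Now the other end of the step: what separates the two starting molecules from the ring product at each level? The level of the optimisation has a reaction energy that comes to -39.4 kcal/mol between the separate, relaxed molecules of the two sides, in electronic energy at B3LYP-D3(BJ)/def2-SVP in the gas phase. The single points in the same order start with a reaction energy that comes to -34.9 kcal/mol between the separate, relaxed molecules of the two sides, in electronic energy at B3LYP-D3(BJ)/def2-TZVP//B3LYP-D3(BJ)/def2-SVP in the gas phase. The next pair is a reaction energy that comes to -41.0 kcal/mol between the separate, relaxed molecules of the two sides, in electronic energy at M06-2X/6-311+G(d,p)//B3LYP-D3(BJ)/def2-SVP in the gas phase and a reaction energy that comes to -43.8 kcal/mol between the separate, relaxed molecules of the two sides, in electronic energy at M06-2X/6-31G(d)//B3LYP-D3(BJ)/def2-SVP in the gas phase. The last pair is a reaction energy that comes to -45.4 kcal/mol between the separate, relaxed molecules of the two sides, in electronic energy at ωB97X-D/def2-SVP//B3LYP-D3(BJ)/def2-SVP in the gas phase and a reaction energy that comes to -41.5 kcal/mol between the separate, relaxed molecules of the two sides, in electronic energy at ωB97X-D/def2-TZVP//B3LYP-D3(BJ)/def2-SVP in the gas phase.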